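In `[CH:1]#[N+:3][CH2-:2].C[C:6](C(F)(F)F)=[CH2:9]>>C[C@:6]1(C(F)(F)F)[CH2:2][N:3]=[CH:1][CH2:9]1`, can you find C1-C9 and C2-C6, the two bonds that have to be made, and C9-C6, the double bond that drops to a single bond?

As drawn, from left to right, this step is a 1,3-dipolar cycloaddition of a nitrile ylide to an alkene.

Now take the two molecules in turn. What is the molecule on the left? It is the nitrile ylide, a chain of three heavy atoms: C1, N3 and C2. C1 is its end with one hydrogen, and it has a triple bond to N3. N3 stands in the middle of the chain and carries the formal positive charge. C2 is a methylene end that carries the formal negative charge, and it is drawn with a single bond to N3.

And the molecule on the right? It is an alkene with two different ends. C9 is a methylene end with two hydrogens. C6 has no hydrogen at all: beside its double bond to C9 it holds a methyl group and a trifluoromethyl group. Neither of these two groups changes anywhere in the reaction.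

Which end meets which? The labels tell you. C1 is joined to C9, the methylene end of the alkene, and C2 is joined to C6, the carbon with the two groups.

What is new in the product? It has a five-membered ring of C6, C2, N3, C1 and C9, neutral as drawn, with a double bond between C1 and N3. C6 now bears four different groups, and the product is drawn with one configuration at that carbon.

Both barriers count from the separated molecules, at B3LYP-D3(BJ)/def2-SVP in the gas phase, with geometries and harmonic frequencies of that level; in this class two molecules meet at the saddle point.

Added here is the change in zero-point energy, the energy that a molecule's vibrations keep even at absolute zero.

A correction of +1.4 kcal/mol leads from 2.0 kcal/mol in electronic energy to 3.4 kcal/mol with zero-point energy.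

Over 104 counted reactions of the class: a median of +1.4 kcal/mol, +1.0 kcal/mol to +1.6 kcal/mol for four in five.

A margin of 0.4 kcal/mol around the electronic barrier plus 1.4 kcal/mol took in at least four in five of these reactions: keep it for a further reaction.

Here: 3.4 kcal/mol by the sum, 3.4 kcal/mol by the calculation: 0.0 kcal/mol apart, inside the margin.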